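The forecaster had the drawn structures, the list of bonds that change, and the method to be used. It had no energy, no geometry and no bond order from the calculation. What it saw was the reactant `C=[C:4]=[C:8](C)[N:2](C)[C:3](N)=O`, an allene whose end carbon C8 carries a methyl group and the nitrogen N2. That nitrogen also bears a methyl group and the carbamoyl carbon C3. In the product `C=C(C(N)=O)/C(C)=N/C` the carbamoyl group has moved from nitrogen to carbon. With labels the step is `C=[C:4]=[C:8](C)[N:2](C)[C:3](N)=O>>C=[C:4]([C:3](N)=O)/[C:8](C)=[N:2]/C`. The new bond is C3-C4, to the middle carbon of the allene, and the bond C3-N2 breaks. C8-N2 rises to a double bond, and C8-C4 drops to a single bond. The four atoms N2, C8, C4 and C3 make up the ring of the transition state.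

From the structures one would expect the middle allene carbon to reach for the carbonyl carbon while the nitrogen lets go. The forecaster reasoned that the nitrogen lone pair feeds into the allene and should make that carbon the attacking centre. On the energy side, the forecaster argued that the product should gain from swapping the cumulated double bonds for a conjugated amide and an imine. It reasoned that a tight ring of four atoms would be costly to reach and that the conjugation of the amide bond would have to be given up on the way. The forecaster concluded that these costs should set the height of the barrier. For the geometry, the forecaster thought that such a small ring would keep both partial bonds short. It expected the new carbon-carbon contact to be a stretched bond and the old amide bond to be lengthened beyond its resting value. The forecaster judged that one bond would be about midway made and the other about midway gone. It reasoned that the energy release would pull the saddle point one way and that the ring would push it back, so that it should sit in the middle of the path.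

Now to the optimised structures, geometry to begin with. The carbon-carbon contact in the ring shows a C3-C4 distance of 2.07 Å at the transition state, on its way to a C3-C4 distance of 1.54 Å at the product end of the path. The blind forecast of 2.05 Å for C3-C4 at the transition state is 0.02 Å shorter than the calculated value and counts as a hit. The amide bond starts from a C3-N2 distance of 1.40 Å at the reactant end of the path, and at the saddle point the calculation finds a C3-N2 distance of 1.58 Å at the transition state. On this second length, the forecast of 1.72 Å for C3-N2 is 0.14 Å longer than the calculated value and counts as a hit.

The next question is how far the bonding has shifted at that geometry. A word on definitions: bond orders are Wiberg bond orders in the IAO basis and charges are IAO charges, at B3LYP-D3(BJ)/def2-SVP. The saddle point carries a bond order of 0.39 for C3-C4 at the transition state and a bond order of 0.73 for C3-N2. The other pair in the ring stands at a bond order of 1.49 for C8-N2 and a bond order of 1.28 for C8-C4. Counted as progress, C3-C4 has made 40% of its change in bond order, and C3-N2 has made 33% of its change in bond order. For the pair, on average the two forming and breaking bonds stand at 37% of their change in bond order. As to where the saddle point lies along the path, the blind forecast that the transition state would be central does not hold: this is an early transition state.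

What remains is the energy. For everything that comes now, the level is ωB97M-V/def2-TZVP//B3LYP-D3(BJ)/def2-SVP in the gas phase and the energies are given in electronic energy, unless something else is named; a barrier is counted from the minimum at the reactant end of the path. The two ends of the path are linked by a reaction energy in electronic energy between the minima at the two ends of the path at ωB97M-V/def2-TZVP//B3LYP-D3(BJ)/def2-SVP in the gas phase that comes to -14.0 kcal/mol. The climb to the four-atom ring comes out as a barrier of 50.2 kcal/mol in electronic energy above the minimum at the reactant end of the path at ωB97M-V/def2-TZVP//B3LYP-D3(BJ)/def2-SVP in the gas phase. The blind forecast of 33.0 kcal/mol for the barrier in electronic energy above the minimum at the reactant end of the path at ωB97M-V/def2-TZVP//B3LYP-D3(BJ)/def2-SVP in the gas phase lies 17.2 kcal/mol under the calculated value.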